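In the step `C[SiH:6](C)[O:2]/[C:3](C(F)(F)F)=[CH:9]\[C:4](c1ccco1)=[O:8]>>C[SiH:6](C)[O:8]/[C:4](c1ccco1)=[CH:9]\[C:3](C(F)(F)F)=[O:2]`, Si6 carries two methyl groups and one hydrogen, C3 carries a trifluoromethyl group, and C4 carries a furan ring, bound through a ring carbon next to the ring oxygen. As drawn, from left to right, this step is a 1,5-shift of a silyl group between the two oxygens of a silyl enol ether of a 1,3-dicarbonyl compound. In the reactant, O2 joins Si6 to C3, C3 is double-bonded to C9, and C9, which bears one hydrogen, is singly bonded to the carbonyl carbon C4, whose oxygen is O8. The atoms O2, C3, C9, C4 and O8 make an open chain with an oxygen at each end, and Si6 is attached at the O2 end. Both molecules are neutral, carry no formal charge and are isomers of each other. One bond to silicon forms and one breaks: O8-Si6 forms and O2-Si6 breaks, so the silicon passes from one end of the chain to the other with its three substituents. Along the chain, C4-C9 rises to a double bond, C3-O2 rises to a double bond, O8-C4 drops to a single bond and C9-C3 drops to a single bond. No bond to the trifluoromethyl group, the furan ring or the methyl groups changes, and C9 keeps its hydrogen. New in the product are the silyl enol ether unit on the furan side, where C4 now bears the furan ring and O8, and the ketone on the trifluoromethyl side, where C3 now bears that group and the carbonyl oxygen O2. The geometries come from B3LYP-D3(BJ)/def2-SVP; the barriers, electronic energies in the gas phase, count from the reactant at its lowest located minimum. This step's barrier is 11.0 kcal/mol at M06-2X/def2-TZVP and 9.4 kcal/mol at ωB97M-V/def2-TZVP: it moves by -1.6 kcal/mol. Its class, 96 steps computed alike, has a median of -1.3 kcal/mol for that change, with eight of ten from -1.8 kcal/mol to -0.6 kcal/mol: this step lies inside that span. What to allow for on a next step of this class computed alike: 0.7 kcal/mol around the barrier at M06-2X/def2-TZVP with the class's median added, as in eight of ten or more of these steps. On this step itself 11.0 kcal/mol with the median added gives 9.7 kcal/mol, 0.3 kcal/mol from the 9.4 kcal/mol at ωB97M-V/def2-TZVP: within that allowance; without the median added the miss is 1.6 kcal/mol; this step is one of the 96 steps counted.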